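The nitrone `CC/[CH:1]=[N+:4](/C)[O-:9]` carries an ethyl group on C1 and a methyl group on N4, with a formal positive charge on N4 and a formal negative charge on O9. The alkene `FC(F)(F)C(F)(F)[CH:3]=[CH2:8]` carries a pentafluoroethyl group on C3, while C8 is a bare methylene end. C1 and O9 are the two ends of the dipole, and addition across the alkene closes a ring of five atoms that holds N4 and O9. In every path C1-N4 drops to a single bond and C3-C8 drops to a single bond.

The alkene can be oriented in two ways. With the substituted carbon at oxygen, as in `CC/[CH:1]=[N+:4](/C)[O-:9].FC(F)(F)C(F)(F)[CH:3]=[CH2:8]>>CC[C@H:1]1[N:4](C)[O:9][C@H:3](C(F)(F)C(F)(F)F)[CH2:8]1`, the new bonds are C1-C8 and O9-C3. With the substituted carbon at carbon, as in `CC/[CH:1]=[N+:4](/C)[O-:9].FC(F)(F)C(F)(F)[CH:3]=[CH2:8]>>CC[C@H:1]1[N:4](C)[O:9][CH2:8][C@H:3]1C(F)(F)C(F)(F)F`, the new bonds are C1-C3 and O9-C8. Each orientation has an endo and an exo form, named by the pentafluoroethyl group. This gives four paths: endo substituted carbon at oxygen, exo substituted carbon at carbon, exo substituted carbon at oxygen and endo substituted carbon at carbon. Their products, in that order, are `CC[C@@H]1C[C@@H](C(F)(F)C(F)(F)F)ON1C`, `CC[C@@H]1[C@H](C(F)(F)C(F)(F)F)CON1C`, `CC[C@@H]1C[C@H](C(F)(F)C(F)(F)F)ON1C` and `CC[C@H]1[C@H](C(F)(F)C(F)(F)F)CON1C`.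

The forecaster thought that O9 would be the more electron-rich and less hindered end of the dipole. The forecaster took C3 for the electron-poor end of the alkene, probably wrongly, since a pentafluoroethyl group tends to make the terminal C8 the electrophilic end, and argued that C3 should pair well with the nucleophilic O9. It reasoned that this pairing would keep the pentafluoroethyl group away from the ethyl-bearing C1. The forecaster expected that C1-C8 to the bare methylene would be the easier carbon-carbon bond to make. The forecaster expected that both paths with the substituted carbon at oxygen would lie below both paths with it at carbon. The forecaster argued that the pentafluoroethyl group would bring an endo arrangement no electronic gain, only size. Within each orientation the forecaster expected that exo would lie below endo.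

The level is ωB97M-V/def2-TZVP//B3LYP-D3(BJ)/def2-SVP in the gas phase, the energies are given in electronic energy and a barrier is counted from the separated molecules, unless something else is named. Now the four barriers. The blind forecast that the barriers would rise in the order the exo substituted carbon at oxygen path, the endo substituted carbon at oxygen path, the exo substituted carbon at carbon path and the endo substituted carbon at carbon path does not hold: in rising order of the barrier in electronic energy above the separated molecules at ωB97M-V/def2-TZVP//B3LYP-D3(BJ)/def2-SVP in the gas phase: the endo substituted carbon at carbon path, 9.2 kcal/mol; the exo substituted carbon at carbon path, 11.7 kcal/mol, and the exo substituted carbon at oxygen path, 12.1 kcal/mol, and the endo substituted carbon at oxygen path, 12.5 kcal/mol, about the same. Across the series the calculation spans a range of 3.3 kcal/mol between the lowest and the highest value of the barrier in electronic energy above the separated molecules at ωB97M-V/def2-TZVP//B3LYP-D3(BJ)/def2-SVP in the gas phase in the series.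

The structures at the saddle points come next. Bond orders are Wiberg bond orders in the IAO basis and charges are IAO charges, at B3LYP-D3(BJ)/def2-SVP. With the substituted carbon at oxygen, the optimised endo structure has lengths of 2.13 Å for C1-C8 and 2.15 Å for O9-C3 at the transition state of the endo substituted carbon at oxygen path. Its exo partner has lengths of 2.12 Å for C1-C8 and 2.17 Å for O9-C3 at the transition state of the exo substituted carbon at oxygen path. With the substituted carbon at carbon, the exo structure shows lengths of 2.26 Å for C1-C3 and 2.02 Å for O9-C8 at the transition state of the exo substituted carbon at carbon path. The endo partner shows lengths of 2.21 Å for C1-C3 and 2.02 Å for O9-C8 at the transition state of the endo substituted carbon at carbon path. For these two structures the calculation compares the progress of the new bonds directly: at the transition state of the exo substituted carbon at carbon path, O9-C8 and C1-C3 are about equally far along, and at the transition state of the endo substituted carbon at carbon path, O9-C8 and C1-C3 are about equally far along. The transition state is early in all four paths.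

Charges on the alkene carbons can be set side by side for one path of each orientation. The calculation places C8 with a charge of -0.31 e at the transition state of the exo substituted carbon at oxygen path and C3 with a charge of -0.15 e. In the other orientation it places C3 with a charge of -0.25 e at the transition state of the endo substituted carbon at carbon path and C8 with a charge of -0.20 e.

The pair with the substituted carbon at carbon can also be read at the level of the geometries. The exo form there has a barrier on the exo substituted carbon at carbon path of 5.5 kcal/mol in electronic energy above the separated molecules at B3LYP-D3(BJ)/def2-SVP in the gas phase. The endo form has a barrier on the endo substituted carbon at carbon path of 2.9 kcal/mol in electronic energy above the separated molecules at B3LYP-D3(BJ)/def2-SVP in the gas phase.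

Now the energies of the finished rings. In rising order of the reaction energy in electronic energy between the separate, relaxed molecules of the two sides at ωB97M-V/def2-TZVP//B3LYP-D3(BJ)/def2-SVP in the gas phase: the endo substituted carbon at carbon path, -34.5 kcal/mol, and the exo substituted carbon at oxygen path, -33.7 kcal/mol, and the endo substituted carbon at oxygen path, -33.6 kcal/mol, about the same; the exo substituted carbon at carbon path, -31.7 kcal/mol.

The last question concerns the two paths that join the substituted carbon to C1. The endo substituted carbon at carbon path is favoured over the exo substituted carbon at carbon path, of the paths computed. In numbers, the barrier in electronic energy above the separated molecules at ωB97M-V/def2-TZVP//B3LYP-D3(BJ)/def2-SVP in the gas phase of the exo substituted carbon at carbon path lies 2.5 kcal/mol above that of the endo substituted carbon at carbon path.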